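I start with what the forecaster could see. It saw the structures, the bonds that change, the level, the medium and the question. It saw no number of the calculation. So I begin where it began, with the drawing: `C[C:2](C)=[CH2:9].C=[C:8](C)[NH:1]N>>C=[C:8](C)[CH2:9][C:2](C)(C)[NH:1]N`. Partner A is `C=[C:8](C)[NH:1]N`, which bears N1 and C8, and partner B is `[CH2:9]=[C:2](C)C`, which bears C2 and C9.

I read the labels. In partner A, N1 sits on C8, and N1 also carries a further nitrogen. C8 bears a methyl group and a double bond to a methylene carbon. That double bond is still drawn in the product. In partner B, C2 carries two methyl groups and the double bond to C9. C8-C9 forms. N1-C2 forms. N1-C8 breaks. C2-C9 drops to a single bond. So two bonds form and one breaks. The reacting atoms N1, C8, C9 and C2 make a ring of four atoms at the transition state.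

Now the forecaster's line. The forecaster reasoned that a sigma bond adds across a pi bond through this four-membered ring. It thought that such an exchange should be forbidden in the concerted suprafacial sense. It judged the carbon-nitrogen single bond to be strong and unactivated. From those two points the forecaster inferred its figure for the barrier.

The geometry came next in its reasoning. The forecaster argued, mistakenly, that the lone pair on N1 should make N1-C8 somewhat easier to stretch; in partner A that lone pair is conjugated with the double bond and stiffens N1-C8. The forecaster reasoned that C8 should be the electrophilic end of its alkene, and it thought that attack on C9 should be electronically unfavourable. The forecaster concluded that C8-C9 and N1-C8 should both be long and fairly evenly developed at the saddle point. It guessed a length for each of them. The forecaster inferred that the transition state should be central.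

Now I turn to the calculation. Is there a true saddle point? The optimised structure has a single imaginary frequency of 411i cm-1. The path runs in one stage.

How high does it lie? I fix the convention here. Energies are given in electronic energy at M06-2X/def2-TZVP//B3LYP-D3(BJ)/def2-SVP in the gas phase, unless something else is named, and a barrier is counted from the separated molecules. I split the climb into its parts. The 31.1 kcal/mol of electronic energy to distort partner A, the 26.4 kcal/mol of electronic energy to distort partner B and the electronic interaction energy of 1.8 kcal/mol between them add up to the barrier of 59.3 kcal/mol in electronic energy above the separated molecules at B3LYP-D3(BJ)/def2-SVP in the gas phase. Between the two partners, the electronic distortion energy of partner A at B3LYP-D3(BJ)/def2-SVP in the gas phase, 31.1 kcal/mol, is larger than that of partner B, 26.4 kcal/mol. I look at the frontier orbitals too. Partner A has the HOMO of partner A at -5.5 eV at B3LYP-D3(BJ)/def2-SVP. Partner B has the LUMO of partner B at 0.5 eV at B3LYP-D3(BJ)/def2-SVP. For the two pairings, the gap from the HOMO of partner B to the LUMO of partner A at B3LYP-D3(BJ)/def2-SVP, 7.6 eV, is larger than the gap from the HOMO of partner A to the LUMO of partner B at B3LYP-D3(BJ)/def2-SVP, 6.0 eV.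

Now the height itself. The step carries a barrier in electronic energy above the separated molecules at M06-2X/def2-TZVP//B3LYP-D3(BJ)/def2-SVP in the gas phase that comes to 63.3 kcal/mol. The blind forecast of 70.0 kcal/mol for the barrier in electronic energy above the separated molecules at M06-2X/def2-TZVP//B3LYP-D3(BJ)/def2-SVP in the gas phase was 6.7 kcal/mol too high.

I go to the ring, bond by bond. Take the new carbon-carbon bond. The saddle point has C8-C9 measuring 2.13 Å at the transition state. The forecast of 2.15 Å for C8-C9 was 0.02 Å too long, which counts as a hit.

Then the carbon-nitrogen bond that breaks. The path opens with N1-C8 measuring 1.40 Å at the reactant end of the path. The saddle point shows N1-C8 measuring 1.52 Å at the transition state. The forecast of 2.05 Å for N1-C8 was 0.53 Å too long.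

The new carbon-nitrogen bond remains. The product carries N1-C2 measuring 1.47 Å at the product end of the path. Comparing the two nitrogen contacts in the ring, N1-C2 at the transition state, 1.71 Å, is longer than N1-C8, 1.52 Å.

Lengths are one measure, and bonding is another. Charges are IAO charges and bond orders are Wiberg bond orders in the IAO basis, at B3LYP-D3(BJ)/def2-SVP. The saddle point shows C8-C9 with a bond order of 0.41 at the transition state, N1-C2 with a bond order of 0.65 and N1-C8 with a bond order of 0.88. The carbon-carbon double bond of partner B shows C2-C9 with a bond order of 1.14.

What moves in the imaginary mode? N1-C2 makes up 51% of the stretching of the three forming and breaking bonds in the imaginary mode, and C8-C9 makes up 47% of the stretching of the three forming and breaking bonds in the imaginary mode. N1-C8 makes up 2% of the stretching of the three forming and breaking bonds in the imaginary mode.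

How far has each bond come? N1-C2 has covered 66% of the way to its product bond order at the transition state, C8-C9 has covered 40% of the way to its product bond order, and N1-C8 has covered 21% of the way to its product bond order. Over the whole exchange, the three forming and breaking bonds have made 43% of their change in bond order on average. The blind forecast that the transition state would be central holds: the transition state is central.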